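`O=[C:1]=[CH:4]Cl.C1CC([CH:2]=[O:8])C1`

Two bonds have to be made here, C4-C2 and C1-O8, and no bond has to be cut outright. C4-C1 drops to a single bond, and C2-O8 drops to a single bond. Written out with its labels, the job is `O=[C:1]=[CH:4]Cl.C1CC([CH:2]=[O:8])C1>>O=[C:1]1[C@H:4](Cl)[C@H:2](C2CCC2)[O:8]1`.

One starting material is chloroketene, `O=[C:1]=[CH:4]Cl`. C1 is the middle carbon of the ketene: it carries the terminal oxygen and is double-bonded to C4. C4 is the end carbon, and it holds the chlorine and one hydrogen.

The other starting material is cyclobutanecarbaldehyde, `C1CC([CH:2]=[O:8])C1`. The formyl group is the part of this molecule that reacts: C2 is its carbon and O8 its oxygen. C2 holds one hydrogen and is attached directly to the cyclobutyl group. The cyclobutane ring has four carbons, and none of its bonds appears among those that change.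

The product is `O=[C:1]1[C@H:4](Cl)[C@H:2](C2CCC2)[O:8]1`. It is a lactone with a four-membered ring made of three carbons and one oxygen. Walking round that ring from the carbonyl carbon gives C1, C4, C2, O8, and back to C1. The ketene's terminal oxygen stays on C1 and is now the lactone's carbonyl oxygen. The chlorine stays on C4, along with its hydrogen. The cyclobutyl group stays on C2, which also keeps its hydrogen. C4 and C2 are neighbours in the ring, and they are the two stereocentres of the product as drawn. Counting up the atoms, nothing is lost: every atom of both starting materials ends up in the one product.

This reaction's class has a card, which rests on 36 reactions of our own computing; each is, as drawn, a [2+2] cycloaddition of a ketene with a carbonyl compound to a beta-lactone, and has a path that joins its two ends; all of them pair a monosubstituted ketene with an aliphatic aldehyde, and vary in the group on the ketene's end carbon and in the group that bears the formyl group. The level is ωB97M-V/def2-TZVP//B3LYP-D3(BJ)/def2-SVP in the gas phase, the energies are electronic, and a barrier counts from the separated molecules. The card's barriers have a median of 17.1 kcal/mol; eight of ten lie between 11.7 kcal/mol and 22.3 kcal/mol. How far such an estimate carries, the members show: left out in turn and given the median of the others, they are missed by 3.3 kcal/mol on the mean; for 44% of them the estimate lies within two kcal/mol. Made without this reaction, the estimate is 17.2 kcal/mol. Computed for this reaction itself, the barrier is 16.6 kcal/mol. Among the card's barriers this one lies inside the span that holds eight of ten. The estimate missed by 0.6 kcal/mol, too high; that is smaller than the card's mean error of 3.3 kcal/mol. At the saddle point, for C4-C2 the card's middle eight tenths run from 2.17 Å to 2.48 Å, the card's estimate is 2.29 Å, the calculated length 2.39 Å; for C1-O8 the card's middle eight tenths run from 1.66 Å to 1.99 Å, the card's estimate is 1.88 Å, the calculated length 1.74 Å. The saddle point is early, judged by how far the bond changes have come.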